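Which bonds have to be made and broken in the step `C[O:2][C@@:1]1(CC(F)(F)F)[N:5]=[N:4]1>>C[O:2][C:1]CC(F)(F)F.[N:5]#[N:4]`, and how high is its barrier?

As drawn, from left to right, this step is a loss of dinitrogen from a diazirine to a carbene.

Two bonds have to be broken, C1-N5 and C1-N4, and no new bond between separate atoms has to be made. The two broken bonds share the carbon C1, and their other ends, N5 and N4, are bonded to each other. N5-N4 is drawn as a double bond in the reactant and rises to a triple bond in the same step. O2-C1 is drawn as a single bond on both sides of the arrow.

The reactant `C[O:2][C:1]1(CC(F)(F)F)[N:5]=[N:4]1` is a neutral three-membered ring of one carbon and two nitrogens. N5 and N4 carry no substituent, so each is bonded to C1 and to its nitrogen partner alone. C1 has four bonds and no hydrogen. Its two ring bonds go to the nitrogens, and its two other bonds go to the substituents: a methoxy group, attached through O2, and a trifluoroethyl group, attached through its methylene carbon. That methylene carbon carries the trifluoromethyl group, one atom away from C1.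

One molecule gives two neutral products. The two nitrogens depart as dinitrogen, `N#N`, bonded to each other alone by the new triple bond. In `C[O:2][C:1]CC(F)(F)F`, C1 now bears just two neighbours, O2 and the methylene carbon. The methyl group on O2 and the trifluoromethyl group stay as drawn in the reactant.

The geometries come from B3LYP-D3(BJ)/def2-SVP; the barriers, electronic energies in the gas phase, count from the reactant at its lowest located minimum. At B3LYP-D3(BJ)/def2-SVP this step's barrier is 28.0 kcal/mol, at ωB97M-V/def2-TZVP 29.6 kcal/mol: a move by +1.6 kcal/mol. The 56 steps of its class computed alike show +1.3 kcal/mol in the median for that change, eight of ten between -0.2 kcal/mol and +2.7 kcal/mol: this step lies inside that span. In eight of ten or more of these steps the class's median, added to the barrier at B3LYP-D3(BJ)/def2-SVP, gave the barrier at ωB97M-V/def2-TZVP to within 1.5 kcal/mol: on a next step of the class computed alike allow for that much. This step's own sum, 29.3 kcal/mol, misses its barrier at ωB97M-V/def2-TZVP by 0.3 kcal/mol: within the allowance; taken as it is, the barrier at B3LYP-D3(BJ)/def2-SVP misses that at ωB97M-V/def2-TZVP by 1.6 kcal/mol; this step is itself among the 56 steps counted.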